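Both paths start from the same two molecules: the azide `N#CC[N:5]=[N+:4]=[N-:9]` and the alkyne `CC(=O)N(C)C[C:1]#[CH:2]`. In the azide, N5 carries the cyanomethyl group, N4 is the central nitrogen and N9 the terminal one; as drawn, N4 has a positive formal charge and N9 a negative one. In the alkyne, C1 carries the methylene group that links it to the amide nitrogen, and C2 is the terminal carbon with its hydrogen. C1 and C2 are joined by a triple bond. Each path makes two new bonds, from the two end nitrogens of the azide to the two alkyne carbons, and each ends in a five-membered triazole ring that holds all three nitrogens.

Where do the paths part? At the pairing of nitrogen with carbon. The substituted carbon at terminal nitrogen path is drawn as `N#CC[N:5]=[N+:4]=[N-:9].CC(=O)N(C)C[C:1]#[CH:2]>>CC(=O)N(C)C[c:1]1[n:9][n:4][n:5](CC#N)[cH:2]1`. Here N5-C2 forms and N9-C1 forms, and the product is `CC(=O)N(C)Cc1cn(CC#N)nn1`. The substituted carbon at substituted nitrogen path is drawn as `N#CC[N:5]=[N+:4]=[N-:9].CC(=O)N(C)C[C:1]#[CH:2]>>CC(=O)N(C)C[c:1]1[n:5](CC#N)[n:4][n:9][cH:2]1`. Here N5-C1 forms and N9-C2 forms, and the product is `CC(=O)N(C)C[c:1]1[cH:2][n:9][n:4][n:5]1CC#N`. In the ring of that product, N5 and C1 are neighbours, each with its group; in the other ring, C2 stands between them.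

That leaves several questions open. How high is the barrier on each path? How do the two products compare in energy? How far have the new bonds come at each transition state, and do the two bonds of one path differ in that? What charges do the alkyne carbons carry there?

Now the barriers. Unless something else is named, barriers are counted from the separated molecules and given in electronic energy, in the gas phase, at ωB97M-V/def2-TZVP//B3LYP-D3(BJ)/def2-SVP. Going from the substituted carbon at substituted nitrogen path to the substituted carbon at terminal nitrogen path raises the barrier in electronic energy above the separated molecules at ωB97M-V/def2-TZVP//B3LYP-D3(BJ)/def2-SVP in the gas phase by 5.9 kcal/mol, from 11.7 kcal/mol to 17.6 kcal/mol. With both heights in hand, the substituted carbon at substituted nitrogen path is favoured over the substituted carbon at terminal nitrogen path, of the paths computed.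

And the two products? The reaction energy in electronic energy between the separate, relaxed molecules of the two sides at ωB97M-V/def2-TZVP//B3LYP-D3(BJ)/def2-SVP in the gas phase on the substituted carbon at substituted nitrogen path, -81.2 kcal/mol, is lower than that on the substituted carbon at terminal nitrogen path, -77.7 kcal/mol.

Next come the transition states themselves. The bond orders are of Wiberg's kind, in the IAO basis and the charges are IAO charges, at B3LYP-D3(BJ)/def2-SVP. Where on the path do they stand? The transition state is early in both paths. Set side by side, the two paths are about the same in the mean share of their change in bond order that the two forming bonds have made, the charge on N5 and the charge on N9, all at the transition state.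

What of the two new bonds within each path? At the transition state of the substituted carbon at terminal nitrogen path, N9-C1 and N5-C2 are about equally far along. N9-C2 and N5-C1 are about equally far along at the transition state of the substituted carbon at substituted nitrogen path. The synchronicity puts one figure on each path: the synchronicity at the transition state of the substituted carbon at terminal nitrogen path, 0.99, is larger than that at the transition state of the substituted carbon at substituted nitrogen path, 0.92.

The alkyne carbons remain. C2, the terminal carbon, meets N5 on one path and N9 on the other. What charges do C1 and C2 carry at the saddle points? The optimised structures show -0.19 e on C2 at the transition state of the substituted carbon at terminal nitrogen path and -0.05 e on C1. Beside them stand -0.22 e on C2 at the transition state of the substituted carbon at substituted nitrogen path and -0.01 e on C1.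

A second pair of barriers stands beside the first: the barrier in electronic energy above the separated molecules at B3LYP-D3(BJ)/def2-SVP in the gas phase on the substituted carbon at terminal nitrogen path, 11.9 kcal/mol, is higher than that on the substituted carbon at substituted nitrogen path, 4.3 kcal/mol.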